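Look at the reactant `C[N:2]([CH2:6][CH:4]=[CH2:1])[C:7](C1CCC1)=[CH2:9]` before you think about any energy. N2 carries a methyl group, the allyl chain that starts at C6, and the enamine carbon C7. C7 in turn bears a cyclobutyl ring and the terminal methylene C9. At the other end of the allyl chain sits the methylene C1, joined to C4. What has to happen to reach `C/[N:2]=[C:7](/C1CCC1)[CH2:9][CH2:1][CH:4]=[CH2:6]`? C9-C1 forms, and N2-C6 breaks. C7-N2 rises to a double bond and C6-C4 rises to a double bond. C9-C7 drops to a single bond, and C4-C1 drops to a single bond. The reacting atoms form a ring of six atoms at the transition state, and its shape is a boat.

How would you size this up from the structures alone? A forecaster reasoned that a weak carbon-nitrogen single bond and a carbon-carbon pi bond are traded for a strong carbon-carbon single bond and a carbon-nitrogen pi bond. It reasoned that the imine side should therefore be the more stable one, although the nitrogen lone pair would give up its conjugation. For the climb, the forecaster argued that a neutral nitrogen offers no charge acceleration, so the shift should be sluggish. It expected the boat to cost more than a chair would, through eclipsing along the forming and breaking bonds and poorer orbital alignment.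

Now you need a convention: barriers are counted from the reactant at its lowest located minimum; unless something else is named they are given in electronic energy, in the gas phase, at ωB97M-V/def2-TZVP//B3LYP-D3(BJ)/def2-SVP. On that footing the saddle point stands for a 47.4 kcal/mol barrier in electronic energy above the reactant at its lowest located minimum at ωB97M-V/def2-TZVP//B3LYP-D3(BJ)/def2-SVP in the gas phase. The blind forecast of 36.0 kcal/mol for the barrier in electronic energy above the reactant at its lowest located minimum at ωB97M-V/def2-TZVP//B3LYP-D3(BJ)/def2-SVP in the gas phase was 11.4 kcal/mol too low. For the balance of the two sides, the blind forecast of -17.0 kcal/mol for the reaction energy in electronic energy between the separate, relaxed molecules of the two sides at ωB97M-V/def2-TZVP//B3LYP-D3(BJ)/def2-SVP in the gas phase was 9.7 kcal/mol too low.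

Is that the only figure you can quote for this saddle point? Walk through the kinds of energy. With vibrations at rest included, going from electronic energy to electronic energy with zero-point energy at B3LYP-D3(BJ)/def2-SVP in the gas phase lowers the barrier, counted from the reactant at its lowest located minimum, by 1.9 kcal/mol. Next in line is a 45.2 kcal/mol barrier in enthalpy above the reactant at its lowest located minimum at ωB97M-V/def2-TZVP//B3LYP-D3(BJ)/def2-SVP in the gas phase. After that you meet a 46.1 kcal/mol barrier in free energy (harmonic, 1 atm) above the reactant at its lowest located minimum at ωB97M-V/def2-TZVP//B3LYP-D3(BJ)/def2-SVP in the gas phase. Treat the low modes differently and you have a 46.0 kcal/mol barrier in free energy (low modes after Grimme, 1 atm) above the reactant at its lowest located minimum at ωB97M-V/def2-TZVP//B3LYP-D3(BJ)/def2-SVP in the gas phase.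

The standard state of a free energy for dissolved species is a fixed reference concentration of every species, in place of a fixed reference pressure of a gas.

From where do you count? Counting from the other starting point, the calculation has a 47.4 kcal/mol barrier in electronic energy above the minimum at the reactant end of the path at ωB97M-V/def2-TZVP//B3LYP-D3(BJ)/def2-SVP in the gas phase. With the concentration standard state the same saddle point appears as a 46.0 kcal/mol barrier in free energy (low modes after Grimme, 1 M) above the reactant at its lowest located minimum at ωB97M-V/def2-TZVP//B3LYP-D3(BJ)/def2-SVP in the gas phase.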